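What happens to this substituted ring in the step, and how high is its barrier?

Read the groups off the reaction as drawn, `c1ccc([C@@H:5]2C[CH:2]=[CH:6][CH:4]=[CH:3]2)nc1>>c1ccc([C:5]2=[CH:3][CH:4]=[CH:6][CH2:2]C2)nc1`: C5 carries H5 and a pyridine ring, attached through the pyridine carbon next to the nitrogen, and these two groups make C5 a stereocentre. The step drawn here, read from left to right, is a [1,5]-sigmatropic hydrogen shift.

The reactant is a six-membered carbon ring, a cyclohexadiene. Going round it from C5, we meet C3, C4, C6, C2 and then one methylene carbon with no label, which is the neighbour of both C5 and C2. Each of C3, C4, C6 and C2 bears one hydrogen. The ring's two double bonds are C3-C4 and C6-C2, and the single bond C4-C6 joins them. C5, C3, C4, C6 and C2 thus make an unbroken chain of five carbons, with H5 on C5 at one end and the double bond C6-C2 at the other.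

Now the changes. H5-C5 breaks, and H5-C2 forms. C3-C4 drops to a single bond, and so does C6-C2. C5-C3 rises to a double bond, and C4-C6 rises to a double bond. The pyridine ring and the unlabelled methylene carbon keep all their bonds as drawn.

The product, `[CH:4]1=[CH:6][CH2:2]C[C:5](c2ccccn2)=[CH:3]1`, has C5-C3 and C4-C6 as its new double bonds. C5 bears the pyridine ring and no hydrogen, C2 is a methylene carbon holding the former H5, and the product has no stereocentre.

Counted from the reactant at its lowest located minimum: electronic energies, gas phase, geometries from B3LYP-D3(BJ)/def2-SVP throughout. From M06-2X/def2-TZVP to ωB97M-V/def2-TZVP this step's barrier goes from 41.0 kcal/mol to 41.4 kcal/mol: by +0.4 kcal/mol. For that change the class's median is +0.2 kcal/mol over 502 steps computed alike; eight of ten lie between -0.4 kcal/mol and +1.0 kcal/mol; this step lies inside that span. A small median move, +0.2 kcal/mol: on a next step of this class computed alike allow for 0.8 kcal/mol around the barrier at M06-2X/def2-TZVP with the median added: so near the sum came to the barrier at ωB97M-V/def2-TZVP in eight of ten or more of these steps. Tried on this step: 41.2 kcal/mol expected, 41.4 kcal/mol found at ωB97M-V/def2-TZVP: off by 0.2 kcal/mol, inside the allowance.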